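What has to be known before any number means something? The structures come first. `c1(ccc(-c2c(/[CH:9]=[N:2]\c3ccc(F)cc3)scc2)c(c1)F)F.C1[C@H]([N:7]([C:10]2CCCC[CH:4]=2)CC1)[C:3](=O)[OH:5]>>[C@@H:4]1(/[C:10](=[N+:7]2/[C@H]([C:3]([O-:5])=O)CCC2)CCCC1)[C@H:9](c1c(ccs1)-c1ccc(cc1F)F)[NH:2]c1ccc(cc1)F`

In the substrate, N2 carries a fluorophenyl ring and is double-bonded to C9. C9 carries a thiophene ring, and the neighbouring ring carbon of that thiophene bears a difluorophenyl group. In the cyclohexanone proline enamine, N7 belongs to a five-membered ring and is bonded to C10. C10 is double-bonded to C4 within a six-membered ring. A carboxylic acid group, made up of C3, O5 and H5 with a second oxygen, stands on the ring carbon next to N7.

The change drawn is an addition of a proline enamine to an imine.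

Which bonds have to change between the two drawings? C9-C4 forms, N2-H5 forms and H5-O5 breaks. N2-C9 becomes single, C10-C4 drops to a single bond, and N7-C10 becomes double. The product as drawn bears a positive charge on N7 and a negative charge on O5.

How high is the barrier of this step, in which kind of energy, and counted from what? For the energies below, the zero is the isolated molecules, with gas-phase electronic energy, unless noted. A neural network potential named OrbMol v2 provided the structures and energies.

The step has a barrier that comes to 2.6 kcal/mol in electronic energy above the separate molecules. The barrier rests on a single starting conformer.

What happens to that number once vibrations enter the count? The treatment of low modes after Grimme places each vibration's entropy between that of a harmonic oscillator and that of a free rotor, closer to the rotor the softer the vibration, and keeps zero-point energy and enthalpy harmonic. The barrier from the separated molecules goes up by 15.4 kcal/mol as free energy (Grimme's treatment of low modes, 298 K, 1 atm) is used instead of electronic energy. The step then carries a barrier that comes to 18.0 kcal/mol in free energy above the separate molecules.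

Does the zero of the count have to be the isolated molecules? From the two partners' complex the electronic barrier is 14.3 kcal/mol higher than from the isolated molecules. That second zero gives a barrier that comes to 16.9 kcal/mol in electronic energy above the partners' complex. The same zero also gives a barrier that comes to 17.3 kcal/mol in free energy above the complex of the two partners.

And where does the step lead? It shows a -6.3 kcal/mol reaction energy in electronic energy from start to end of the path (a count that starts at the reactant complex). The potential stands in for ωB97M-V with def2-TZVPD. A fit to DFT on like steps lowered the energy of the saddle point by three tenths of a kcal/mol. Electronic energies include no zero-point energy, and a hydrogen moves in this step.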